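`C[CH2:6][c:8]1[n:5][o:9][c:1](=O)[o:7]1`

On the ring carbon C8 of the reactant sits an ethyl group, attached through its methylene carbon C6, and bonded to C8 in the ring are the nitrogen N5 and the oxygen O7: `C[CH2:6][c:8]1[n:5][o:9][c:1](=O)[o:7]1>>C[CH2:6][N:5]=[C:8]=[O:7].O=[C:1]=[O:9]`. The step drawn here, read from left to right, is a loss of carbon dioxide from a dioxazolone to an isocyanate (the Lossen type). The dioxazolone `C[CH2:6][c:8]1[n:5][o:9][c:1](=O)[o:7]1` has five ring atoms, in the order C8, N5, O9, C1, O7, and O7 closes the ring back to C8. C1 carries a carbonyl oxygen outside the ring and is bonded to both ring oxygens, O9 and O7. N5 carries no substituent; its two ring neighbours are C8 and O9. The ethyl group is the only carbon substituent on the ring.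

The products are the isocyanate `C[CH2:6][N:5]=[C:8]=[O:7]` and carbon dioxide `O=[C:1]=[O:9]`, and neither has a ring. Of the ring atoms, C8, N5 and O7 belong to the isocyanate, while C1 and O9 belong to carbon dioxide, along with the carbonyl oxygen on C1. Three bonds of the reactant break. N5-O9 breaks, which cuts the link between the nitrogen and the oxygen of the ring. C1-O7 breaks, which cuts the link between the carbonyl carbon and the oxygen on C8. C6-C8 breaks, and with it the ethyl group is lost from the ring carbon. One new bond forms: C6-N5 joins the methylene carbon of the ethyl group to the nitrogen. O9-C1 rises to a double bond, and C1 now bears two double-bonded oxygens. C8-O7 rises to a double bond as well, and C8 now bears no carbon group, only its double bonds to N5 and O7. The methyl end of the ethyl group keeps all its bonds.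

In this class one molecule passes through the saddle point; level, geometries and harmonic frequencies: B3LYP-D3(BJ)/def2-SVP; an ideal gas, 298.15 K, 1 atm; barriers count from the reactant at its lowest located minimum. A Gibbs free energy of activation adds to the electronic barrier the changes in zero-point energy, thermal enthalpy and, times minus the temperature, entropy. The barrier goes from 38.5 kcal/mol in electronic energy to 34.5 kcal/mol in free energy: by -4.0 kcal/mol. By itself the entropy term is -1.5 kcal/mol: on one molecule's way to the saddle point, translation and nearly all rotation stay as they were. Four in five of 233 counted reactions of the class show a correction from -4.8 kcal/mol to -3.7 kcal/mol, median -4.2 kcal/mol; here it lies inside that range. For a further reaction of the class: its electronic barrier less 4.2 kcal/mol, margin 0.6 kcal/mol: enough in at least four of five counted reactions. Here: 34.3 kcal/mol with the median correction, 34.5 kcal/mol by the calculation: 0.2 kcal/mol apart, inside the margin.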